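A: The forecaster thought at once of a vinyl group walking from carbon to oxygen. In `C=[CH:1][C:7](C)(C)[C:4](O)=[O:8]` the vinyl carbon C1 sits on the quaternary carbon C7, which also carries two methyl groups and the carboxyl carbon C4. In `C=[CH:1][O:8][C:4](O)=[C:7](C)C` the same C1 is attached to O8.

B: Then read the bonds off the drawings for me.

A: C7-C1 breaks and C1-O8 forms. C7-C4 rises to a double bond, and C4-O8 drops to a single bond. The hydroxyl group stays on C4 throughout.

B: And the reacting atoms are C1, C7, C4 and O8, a ring of four atoms at the transition state. What did the forecaster make of that ring?

A: The forecaster reasoned that a shift of this kind across a ring so small should be electronically disfavoured. It reasoned that the migrating vinyl carbon could not easily invert, so the barrier should lie above ordinary pericyclic values.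

B: Was anything expected to soften it?

A: The forecaster argued that the two methyl groups on C7 would stabilise whatever carbanion-like or radical-like character develops there, which is partly mistaken, since methyl groups stabilise a radical but ordinarily destabilise a carbanion. It thought that the vinyl group's own pi system could spread charge at C1. From these points the forecaster concluded that the barrier would be tempered.

B: And the geometry of the saddle point?

A: The forecaster pictured the carbon-carbon bond as considerably stretched, while the carbon-oxygen contact should still be long. It expected both to be partially engaged in the four-membered array. The forecaster judged that the lost bond and the gained bond would each be roughly midway, so it expected a central transition state.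

B: Good. Now the optimised saddle point, beginning with the new bond. How close has the oxygen come to the vinyl carbon?

A: The optimised structure has C1-O8 measuring 1.85 Å at the transition state, and the finished bond appears as C1-O8 measuring 1.37 Å at the product end of the path. On that distance, the blind forecast of 1.95 Å for C1-O8 at the transition state came out 0.10 Å too long, which counts as a hit.

B: And the bond that is given up?

A: It starts as C7-C1 measuring 1.52 Å at the reactant end of the path, and the saddle point shows C7-C1 measuring 2.21 Å at the transition state. The forecast of 2.15 Å for C7-C1 came out 0.06 Å too short, which counts as a hit.

B: Lengths are one way to look at it. What do the bond orders say about the four atoms?

A: A word on definitions: the charges are IAO charges and the bond orders are of Wiberg's kind, in the IAO basis, at B3LYP-D3(BJ)/def2-SVP. In the calculation there is a C7-C1 bond order of 0.24 at the transition state beside a C1-O8 bond order of 0.37. The other two edges of the ring show a C7-C4 bond order of 1.22 and a C4-O8 bond order of 1.17.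

B: How far along is each of the two, counted against its own end point?

A: C7-C1 has covered 77% of the way to its product bond order, whereas C1-O8 has covered 36% of the way to its product bond order. Against the guess that each would be roughly midway, this measure puts C7-C1 further along and C1-O8 less far. As for the sequence, along the path C7-C1 changes before C1-O8, and the path has a single stage.

B: Does charge move onto the migrating carbon?

A: C1 goes from a charge of -0.13 e on C1 at the reactant end of the path to a charge of 0.07 e on C1 at the transition state. For C7 the pair is a charge of -0.02 e on C7 at the reactant end of the path and a charge of -0.07 e on C7 at the transition state.

B: Where on the path does the saddle point then stand?

A: The two forming and breaking bonds have made 56% of their change in bond order on average. Regarding its position, the blind forecast that the transition state would be central holds: this is a central transition state.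

B: That leaves the energy. State the convention before you give me anything.

A: Here it is: energies are given in electronic energy at ωB97M-V/def2-TZVP//B3LYP-D3(BJ)/def2-SVP in the gas phase, unless something else is named, and a barrier is counted from the minimum at the reactant end of the path. The two ends of the path are separated by a reaction energy in electronic energy between the minima at the two ends of the path at ωB97M-V/def2-TZVP//B3LYP-D3(BJ)/def2-SVP in the gas phase that comes to 31.0 kcal/mol.

B: And the height of the four-membered saddle point?

A: The computed climb is a barrier in electronic energy above the minimum at the reactant end of the path at ωB97M-V/def2-TZVP//B3LYP-D3(BJ)/def2-SVP in the gas phase that comes to 95.4 kcal/mol. The blind forecast of 48.0 kcal/mol for the barrier in electronic energy above the minimum at the reactant end of the path at ωB97M-V/def2-TZVP//B3LYP-D3(BJ)/def2-SVP in the gas phase came out 47.4 kcal/mol too low.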